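Look at the board: `COC(=O)[c:7]1[n:8][n:1][n:5](C(OC)OC)[n:4]1>>COC(=O)[C:7]#[N+:4][N-:5]C(OC)OC.[N:8]#[N:1]`. The ester group sits on C7, and N5 carries a carbon bearing two methoxy groups. N4 stands between C7 and N5, and N8 and N1 carry no substituent. The ring on the left has five atoms. On the right the ring is gone: C7-N8 breaks, N5-N1 breaks, and N8 and N1 leave as dinitrogen. The remaining chain keeps the ester group on C7 and the same carbon on N5, with a formal positive charge on N4 and a formal negative charge on N5.

The step drawn here, read from left to right, is a loss of dinitrogen from a 2,5-disubstituted tetrazole to a nitrile imine.

Let us hear what a forecaster would say from the structures alone. The forecaster reasoned that the ring would surrender its aromatic stabilisation at the saddle point before the triple bond of dinitrogen could form. The forecaster expected the ester group to conjugate with the developing carbon-nitrogen triple bond and to lower both the saddle point and the product. It reasoned that the group on N5 would accept some of the negative charge building there and would slightly ease the fragmentation. For the end of the step, the forecaster argued that forming dinitrogen would be favourable, but that the nitrile imine would be a high-energy dipole. Loss of the ring should count against the step too, and the forecaster concluded that the step would be uphill in electronic energy.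

We agree on a convention: the level is ωB97M-V/def2-TZVP//B3LYP-D3(BJ)/def2-SVP in the gas phase and the energies are given in electronic energy, unless something else is named; a barrier is counted from the reactant at its lowest located minimum. For the saddle point of this step, the calculation gives a barrier in electronic energy above the reactant at its lowest located minimum at ωB97M-V/def2-TZVP//B3LYP-D3(BJ)/def2-SVP in the gas phase that comes to 47.5 kcal/mol. The blind forecast of 38.0 kcal/mol for the barrier in electronic energy above the reactant at its lowest located minimum at ωB97M-V/def2-TZVP//B3LYP-D3(BJ)/def2-SVP in the gas phase came out 9.5 kcal/mol too low.

Now we walk through the kinds of energy, one rung at a time. Zero-point energy comes in with a barrier in electronic energy with zero-point energy above the reactant at its lowest located minimum at ωB97M-V/def2-TZVP//B3LYP-D3(BJ)/def2-SVP in the gas phase that comes to 43.7 kcal/mol. The next rung is a barrier in enthalpy above the reactant at its lowest located minimum at ωB97M-V/def2-TZVP//B3LYP-D3(BJ)/def2-SVP in the gas phase that comes to 44.5 kcal/mol. Free energy enters as a barrier in free energy (harmonic, 1 atm) above the reactant at its lowest located minimum at ωB97M-V/def2-TZVP//B3LYP-D3(BJ)/def2-SVP in the gas phase that comes to 42.5 kcal/mol. Treating the low modes after Grimme brings us to a barrier in free energy (low modes after Grimme, 1 atm) above the reactant at its lowest located minimum at ωB97M-V/def2-TZVP//B3LYP-D3(BJ)/def2-SVP in the gas phase that comes to 42.9 kcal/mol.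

The standard state is the reference to which a free energy is referred, and for dissolved species it is a fixed concentration of each species. Taking the molar state, the board carries a barrier in free energy (harmonic, 1 M) above the reactant at its lowest located minimum at ωB97M-V/def2-TZVP//B3LYP-D3(BJ)/def2-SVP in the gas phase that comes to 42.5 kcal/mol. With the low modes after Grimme, it carries a barrier in free energy (low modes after Grimme, 1 M) above the reactant at its lowest located minimum at ωB97M-V/def2-TZVP//B3LYP-D3(BJ)/def2-SVP in the gas phase that comes to 42.9 kcal/mol.

So far every count has started from the reactant at its lowest located minimum. A second starting point is the minimum at the reactant end of the path. From there we write a barrier in electronic energy above the minimum at the reactant end of the path at ωB97M-V/def2-TZVP//B3LYP-D3(BJ)/def2-SVP in the gas phase that comes to 47.5 kcal/mol.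

Where does the step lead? The path ends at a 19.6 kcal/mol reaction energy in electronic energy between the minima at the two ends of the path at ωB97M-V/def2-TZVP//B3LYP-D3(BJ)/def2-SVP in the gas phase. We also note a 17.5 kcal/mol reaction energy in electronic energy between the minima at the two ends of the path at B3LYP-D3(BJ)/def2-SVP in the gas phase. The two sides stand at a 21.3 kcal/mol reaction energy in electronic energy between the separate, relaxed molecules of the two sides at ωB97M-V/def2-TZVP//B3LYP-D3(BJ)/def2-SVP in the gas phase. The blind forecast of 12.0 kcal/mol for the reaction energy in electronic energy between the separate, relaxed molecules of the two sides at ωB97M-V/def2-TZVP//B3LYP-D3(BJ)/def2-SVP in the gas phase came out 9.3 kcal/mol too low.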